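Both reactions start from the same nitrone, `[CH2:8]=[N+:1]([O-:6])c1ccccc1`, in which N1 carries the phenyl group, the oxygen O6 and the methylene end C8. One partner is the terminal alkyne `C#CB(OC)OC`, and the whole change as drawn is `c1ccc([N+:1](=[CH2:8])[O-:6])cc1.COB(OC)[C:9]#[CH:2]>>COB(OC)[C:9]1=[CH:2][CH2:8][N:1](c2ccccc2)[O:6]1`. The other partner is the terminal alkyne `[CH:2]#[C:9]c1cccs1`, which gives `[CH:2]1=[C:9](c2cccs2)[O:6][N:1](c2ccccc2)[CH2:8]1`. In each alkyne C2 carries a hydrogen and C9 carries the group that varies: the dimethoxyboryl group in one member, the 2-thienyl group in the other. C9 is itself a reacting atom, and the group sits directly on a carbon that gains a bond. Two bonds form, C8-C2 and O6-C9, while C8-N1 drops to a single bond and C2-C9 drops from a triple to a double bond. Each product holds a ring of five atoms.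

From these structures the forecaster reasoned that the barrier would hang mainly on how low the accepting orbital of the alkyne sits and how well the group on C9 eases the charge arriving there. The 2-thienyl group was expected to lower that orbital somewhat, with its pull limited by the ring's own electron richness. The dimethoxyboryl group was expected to lower it further through the empty p orbital on boron, even with the two methoxy groups feeding that orbital. The forecaster argued that O6 could begin to touch boron while attacking C9. The thienyl ring would offer no such contact. The forecaster expected the dimethoxyboryl member to have the lower barrier and guessed a definite size for the gap.

What follows is electronic energy at ωB97M-V/def2-TZVP on geometries from B3LYP-D3(BJ)/def2-SVP in the gas phase, with each barrier counted from the separated molecules, wherever nothing else is named. On the order of the two members, the blind forecast that the dimethoxyboryl member would have the lower barrier holds: the barrier in electronic energy above the separated molecules at ωB97M-V/def2-TZVP//B3LYP-D3(BJ)/def2-SVP in the gas phase for the 2-thienyl member, 10.4 kcal/mol, is higher than that for the dimethoxyboryl member, 5.1 kcal/mol. The blind forecast of 3.0 kcal/mol for the gap by which the dimethoxyboryl member would lie below the other, both barriers taken in electronic energy above the separated molecules at ωB97M-V/def2-TZVP//B3LYP-D3(BJ)/def2-SVP in the gas phase, came out 2.3 kcal/mol too small. With the 2-thienyl group in place of the dimethoxyboryl group on C9, the barrier in electronic energy above the separated molecules at ωB97M-V/def2-TZVP//B3LYP-D3(BJ)/def2-SVP in the gas phase of the 2-thienyl member lies 5.3 kcal/mol above that of the dimethoxyboryl member.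

Now the two transition states, in each of which the reacting atoms form a ring of five atoms. The charges are IAO charges and the bond orders are of Wiberg's kind, in the IAO basis, at B3LYP-D3(BJ)/def2-SVP. The transition state is early in both members. The varied group stands on C9, and the new bond at that carbon is O6-C9; its partner in the ring is C8-C2. At the transition state of the dimethoxyboryl member, C8-C2 is further along than O6-C9, and at the transition state of the 2-thienyl member, O6-C9 is less advanced than C8-C2. The two members are about the same in the mean share of their change in bond order that the two forming bonds have made, the charge on C8, the charge on C2 and the synchronicity, all at the transition state. There remain the two ends of O6-C9. At the oxygen end, the charge on O6 at the transition state of the 2-thienyl member, -0.46 e, is more negative than that at the transition state of the dimethoxyboryl member, -0.43 e. At the carbon that bears the varied group, the charge on C9 at the transition state of the 2-thienyl member, 0.00 e, is more positive than that at the transition state of the dimethoxyboryl member, -0.11 e. For the end of the step, the reaction energy in electronic energy between the separate, relaxed molecules of the two sides at ωB97M-V/def2-TZVP//B3LYP-D3(BJ)/def2-SVP in the gas phase for the 2-thienyl member, -54.1 kcal/mol, is lower than that for the dimethoxyboryl member, -48.8 kcal/mol. Last comes the level of the geometries, where the barrier in electronic energy above the separated molecules at B3LYP-D3(BJ)/def2-SVP in the gas phase for the 2-thienyl member, 3.8 kcal/mol, is higher than that for the dimethoxyboryl member, -1.8 kcal/mol.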